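`C/[N:5]=[C:8](\c1cccc(Cl)c1)[N:2]=[N+:9]=[N-:6]`

Which bonds have to be made and broken among N5, C8, N2, N9 and N6 in `C/[N:5]=[C:8](\c1cccc(Cl)c1)[N:2]=[N+:9]=[N-:6]>>C[n:5]1[c:8](-c2cccc(Cl)c2)[n:2][n:9][n:6]1`? As drawn, from left to right, this step is an azide-tetrazole ring closure.

On the left stands one open-chain molecule. C8 is the carbon of a carbon-nitrogen double bond to N5, and the azide chain N2, N9, N6 hangs on that same carbon. N5 carries a methyl group. C8 also carries a phenyl ring with a chlorine meta to the point of attachment. N9 has a formal plus charge and N6 a formal minus charge. On the right stands one molecule with a five-membered ring of four nitrogens and one carbon. The two sides hold the same atoms, one molecule in and one molecule out. One bond is new: N5-N6 forms, between the methyl-bearing nitrogen and the terminal nitrogen of the azide. N6, with one neighbour on the left, gains N5 as its second neighbour. The drawing shows no bond broken outright. Written with alternating single and double bonds, the ring needs three changes: N5-C8 drops to a single bond, C8-N2 rises to a double bond, and N2-N9 drops to a single bond. The product is drawn free of formal charges.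

The geometries come from B3LYP-D3(BJ)/def2-SVP and stay the same at both levels; each reaction energy is taken between the reactant and the product, each at its lowest located minimum; the energies are electronic, in the gas phase. At B3LYP/def2-SVP this step's reaction energy is -17.7 kcal/mol; at B3LYP-D3(BJ)/def2-SVP it is -18.0 kcal/mol; the shift is -0.3 kcal/mol. Among the 401 steps counted for this class, the shift has a median of -0.8 kcal/mol, eight of ten from -1.2 kcal/mol to -0.3 kcal/mol; this step, one of those counted, lies at the upper end of that span. With a further step of this class in hand, take 0.8 kcal/mol off its reaction energy at B3LYP/def2-SVP to estimate the one at B3LYP-D3(BJ)/def2-SVP; 0.5 kcal/mol is the margin, that span's farthest reach from its median; such a margin covers the move from one level to the other and says nothing of the error left at the second. For this step the rule yields -17.7 kcal/mol less 0.8 kcal/mol, that is -18.5 kcal/mol; the value computed at B3LYP-D3(BJ)/def2-SVP is -18.0 kcal/mol; the two values lie 0.5 kcal/mol apart, inside the margin.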